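At the reactant end of the path, before any bond has started to change, all the atoms of the step belong to one molecule, and the reaction as drawn is `C[C:3]1=[C:5](c2cccc(Cl)c2)[CH2:8][C:1](=O)[O:4][CH2:6]1>>C[C:3]([C:5](c1cccc(Cl)c1)=[CH2:8])=[CH2:6].O=[C:1]=[O:4]`. As drawn, from left to right, this step is a retro-hetero-Diels-Alder loss of carbon dioxide from a 3,6-dihydro-2-pyranone to a diene.

The reactant `C[C:3]1=[C:5](c2cccc(Cl)c2)[CH2:8][C:1](=O)[O:4][CH2:6]1` is built around one six-membered ring of five carbons and one oxygen. Going round it from the carbonyl carbon, C1 carries the exocyclic carbonyl oxygen and is joined to the ring oxygen O4; O4 is joined to the methylene carbon C6; C6 is joined to C3; C3 is double-bonded to C5; C5 is joined to the methylene carbon C8; and C8 is joined back to C1. The ring thus holds an ester group and one carbon-carbon double bond, C5-C3. Each end of that double bond bears one substituent beyond its ring neighbours: a methyl group on C3, and on C5 a phenyl ring that carries chlorine at a meta position. C6 and C8 bear hydrogens alone beyond their ring bonds. C6 stands between C3 and the ring oxygen, C8 between C5 and the carbonyl carbon.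

Two bonds break in this step: C8-C1 and C6-O4. These are the ring bonds on either side of the O4-C1 unit, and the loss of both cuts the ring into two fragments. One fragment holds C1, O4 and the carbonyl oxygen; in it O4-C1 rises to a double bond, and it leaves as carbon dioxide, `O=C=O`. The other fragment holds the chain of C6, C3, C5 and C8. In it C8-C5 rises to a double bond, C3-C6 rises to a double bond, and C5-C3 drops to a single bond. The result is the diene `[CH2:6]=[C:3](C)[C:5](=[CH2:8])c1cccc(Cl)c1`, with methylene ends at C6 and C8, while its two inner carbons keep the methyl group and the chlorophenyl ring. No bond is made between atoms that were apart in the reactant, and no hydrogen moves. Every one of the six ring bonds changes, and the substituents keep their own bonds as drawn.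

How far a bond has come means the share that it has made of its change in Wiberg bond order between the path's two ends; energies are electronic, at B3LYP-D3(BJ)/def2-SVP, in the gas phase, counted from the minimum at the reactant end of the path. 38.0 kcal/mol up to the saddle point, -0.3 kcal/mol from end to end of the path. The saddle point has C8-C1 at 1.72 Å (bond order 0.66) and C6-O4 at 2.25 Å (bond order 0.25). There the two breaking bonds have come 52% of their way on the mean; in its class, 409 steps computed alike, the median is 53% and eight of ten lie between 50% and 56%: this step lies inside that span. Of these steps the half with a reaction energy of -0.4 kcal/mol or under has its saddle points at a median of 53%, the other half at 54%: within a point of each other: in this class the two halves do not part; this step is of the half with the higher reaction energies. Beside two other classes computed alike, from the most downhill on, each with its median reaction energy and the median of how far the bonds have come at its saddle points: 166 steps of the kind an intramolecular Diels-Alder reaction: -36.3 kcal/mol, 35%; 120 steps of the kind a propargyl Claisen-type [3,3]-sigmatropic rearrangement to an allene: -24.9 kcal/mol, 38%; this step's own class, 409 steps: -0.4 kcal/mol, 53%. Over the steps of this step's class the bond in C8-C1's place is the further along at the saddle point in 0 of every 100, the one in C6-O4's place in 100; in 0 the two are level or no call can be made; in this step C6-O4 is the further along. A next step of this step's class has 3 points to allow for around the class's median: eight of ten or more of its steps keep within that.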